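`C[C:4](C)=[C:3](C)[CH3:8].[NH:7]=[CH2:9]`

Six atoms carry every change in this step: H8, C8, C3, C4, C9 and N7, and at the saddle point they close into a ring of six. The alkene `C[C:4](C)=[C:3](C)[CH3:8]` meets the imine `[NH:7]=[CH2:9]`, and the product is `C[C:4](C)([CH2:9][NH2:7])[C:3](C)=[CH2:8]`. What has to happen can be read off the drawings. C4-C9 forms and joins the two molecules. N7-H8 forms, while C8-H8 breaks, so the hydrogen passes from a methyl carbon to the nitrogen. C4-C3 drops to a single bond, C3-C8 rises to a double bond, and C9-N7 drops to a single bond.

That settles which bonds change. It leaves open what the passage through the ring costs, and here a sceptic has to ask what a barrier means before accepting any figure. From which starting point is it counted, in which kind of energy, and where were the structures found? For everything below, barriers are counted from the separated molecules; unless something else is named they are given in electronic energy, in the gas phase, at B3LYP-D3(BJ)/def2-SVP.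

How high, then, is the barrier at the geometry's own level, and what do the other two levels give as single points on the same optimised structures? In the calculation, on the geometries optimised at B3LYP-D3(BJ)/def2-SVP, the saddle point's and those of the minima on both sides, the barrier in electronic energy above the separated molecules in the gas phase comes to 19.5 kcal/mol at B3LYP-D3(BJ)/def2-SVP, 24.8 kcal/mol at M06-2X/def2-TZVP and 26.7 kcal/mol at ωB97M-V/def2-TZVP.

A quoted barrier for this saddle point is thus tied to the level named beside it. How large is the shift against the geometry's own level, taken one level at a time? For the one, going from B3LYP-D3(BJ)/def2-SVP to M06-2X/def2-TZVP//B3LYP-D3(BJ)/def2-SVP, in electronic energy in the gas phase, raises the barrier, counted from the separated molecules, by 5.3 kcal/mol. For the other, going from B3LYP-D3(BJ)/def2-SVP to ωB97M-V/def2-TZVP//B3LYP-D3(BJ)/def2-SVP, in electronic energy in the gas phase, raises the barrier, counted from the separated molecules, by 7.2 kcal/mol.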